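`CCC[CH2:5][CH2:7][Se@:8](C)=[O:9]`

H5-O9, H5-C5 and C7-Se8 are the bonds at stake in `CCC[CH2:5][CH2:7][Se@:8](C)=[O:9]>>CCC[CH:5]=[CH2:7].C[Se:8][OH:9]`. The step drawn here, read from left to right, is a selenoxide syn elimination. The reactant `CCC[CH2:5][CH2:7][Se@:8](C)=[O:9]` has Se8 bonded to three partners: a methyl group, O9 through a drawn double bond, and C7, the end carbon of an unbranched five-carbon chain. C7 and its neighbour C5 are both methylene carbons, and C5 carries H5 and a propyl group. On the product side stand two molecules. H5-O9 is the new bond, and H5-C5 and C7-Se8 are gone: H5 passes from C5 to O9, and the chain leaves Se8. In the alkene `[CH2:7]=[CH:5]CCC`, C5-C7 rises to a double bond, with C7 as its methylene end and the propyl group on C5. The second product `C[Se:8][OH:9]` has Se8 carrying the methyl group and a single bond to O9, and O9 carries the former H5. By reaction energy is meant the difference between the separate, relaxed molecules of the two sides; the geometries come from B3LYP-D3(BJ)/def2-SVP and stay the same at both levels; the comparison is of electronic energies in the gas phase. This step's reaction energy reads -4.9 kcal/mol at B3LYP/def2-SVP and 2.8 kcal/mol at B3LYP-D3(BJ)/def2-SVP: a shift of +7.7 kcal/mol; the two levels give the reaction energy opposite signs. Over 99 counted steps of this class, the median shift is +8.2 kcal/mol, with eight of ten between +6.4 kcal/mol and +11.7 kcal/mol; this step is among those counted and lies inside that span. For a further step in this class, its reaction energy at B3LYP/def2-SVP plus 8.2 kcal/mol stands for the one at B3LYP-D3(BJ)/def2-SVP, with a margin of 3.5 kcal/mol (how far the span above reaches from its median); what the margin covers is the shift's spread among the counted steps, not the error of either level. Worked on this step, -4.9 kcal/mol plus 8.2 kcal/mol makes 3.3 kcal/mol, against 2.8 kcal/mol at B3LYP-D3(BJ)/def2-SVP, 0.5 kcal/mol away, inside the margin.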